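In `O=[C:1](O)[NH:8][CH:5](O)[OH:9]` the nitrogen N8 links two carbons. C1 is a carbonyl carbon that also bears a hydroxyl group. C5 carries a hydrogen and two hydroxyl groups, and the oxygen of one of them is O9. The products are `[H]/[N:8]=[CH:5]\O` and `O=[C:1](O)[OH:9]`. Three bonds must therefore change as drawn: C1-O9 forms, N8-C1 breaks and C5-O9 breaks. The bond C5-N8 rises to a double bond. The hydroxyl group on O9 moves as a whole from C5 to C1, and the reacting atoms C1, N8, C5 and O9 form a ring of four atoms in the transition state.

What would one expect from these structures alone? The forecaster reasoned that the lone pair on N8 could help C5 to shed its hydroxyl group. It reasoned that this help would be available while the carbonyl carbon was not yet engaged, so that C5-O9 should loosen before N8-C1 gives way. From this the forecaster concluded that the path would pass a single saddle point but would run in two stages. For the height of the barrier the forecaster argued that a ring of four atoms with no proton relay and with partial separation of charge should be costly. It thought that the nitrogen lone pair and the electrophilic carbonyl carbon would moderate this cost. The forecaster pictured the migrating hydroxyl group roughly midway between the two carbons at the saddle point, so the transition state was expected to be central.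

Two conventions are needed for the walk along the path. For the energies, the level is B3LYP-D3(BJ)/def2-SVP in the gas phase and the energies are given in electronic energy, unless something else is named; a barrier is counted from the minimum at the reactant end of the path. For the bonds, the bond orders are of Wiberg's kind, in the IAO basis.

The place to look at the start of the stretch is the distance from O9 to each of its two carbons: at 1% of the stretch of the path in which the bonds change the electronic energy at B3LYP-D3(BJ)/def2-SVP in the gas phase is 18.2 kcal/mol above the minimum at the reactant end of the path, with C1-O9 at 2.28 Å (bond order 0.03), N8-C1 at 1.41 Å (1.03), C5-O9 at 1.43 Å (0.93). The next thing to ask is how high the path goes. The calculation gives a barrier of 62.2 kcal/mol in electronic energy above the minimum at the reactant end of the path at B3LYP-D3(BJ)/def2-SVP in the gas phase. On the same geometries the calculation gives a barrier of 62.4 kcal/mol in electronic energy above the minimum at the reactant end of the path at ωB97M-V/def2-TZVP//B3LYP-D3(BJ)/def2-SVP in the gas phase. On the height, the blind forecast of 38.0 kcal/mol for the barrier in electronic energy above the minimum at the reactant end of the path at B3LYP-D3(BJ)/def2-SVP in the gas phase came out 24.2 kcal/mol too low. On the place of the saddle point, the blind forecast that the transition state would be central holds: judged by how far the bond changes have come, the transition state is central.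

Beyond the top, attention turns to what still holds N8 to C1 and what still holds O9 to C5: at 75% of the stretch of the path in which the bonds change the electronic energy at B3LYP-D3(BJ)/def2-SVP in the gas phase is 50.8 kcal/mol above the minimum at the reactant end of the path, with C1-O9 at 1.46 Å (bond order 0.85), N8-C1 at 1.82 Å (0.39), C5-O9 at 2.27 Å (0.06). On the sequence of the two breaking bonds, the blind forecast that C5-O9 would change before N8-C1 along the path holds: along the path N8-C1 lags behind C5-O9. On the number of phases, the forecast that the path would run in two stages does not hold: the path runs in one stage.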